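`C/[CH:7]=[CH:9]/Cl.Clc1ccc([C:10](=[O:2])[O:8][OH:5])cc1`

C7 of the alkene `C/[CH:7]=[CH:9]/Cl` bears a methyl group and one hydrogen, and C9, the other carbon of the double bond, bears a chlorine atom and one hydrogen; the methyl group and the chlorine atom stand trans across that double bond as drawn. The peracid `Clc1ccc([C:10](=[O:2])[O:8][OH:5])cc1` has a benzene ring with a chlorine atom para to the ring position that bears C10. C10 is double-bonded to O2 and single-bonded to O8, and the chain runs on through the peroxide link from O8 to O5 and ends in H5. The product side holds the epoxide `C[C@H:7]1[C@H:9](Cl)[O:5]1` and the carboxylic acid `Clc1ccc([C:10]([OH:2])=[O:8])cc1`. The step drawn here, read from left to right, is an epoxidation of an alkene by a peracid (the Prilezhaev reaction).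

Oxygen O5 passes from the peracid to the alkene: the O5-O8 bond breaks, and C7-O5 and C9-O5 form as new bonds. The C7-C9 double bond drops to a single bond. The epoxide has a three-membered ring of two carbons and one oxygen. C7 and C9 are each drawn in it with a defined configuration. Hydrogen H5 passes from O5 to O2: the O5-H5 bond breaks, and H5-O2 forms as a new bond. The C10-O2 bond drops to a single bond, and O8-C10 rises to a double bond. In the carboxylic acid, O8 is the carbonyl oxygen and O2 is the hydroxyl oxygen.

All energies are electronic energies in the gas phase; by reaction energy is meant the difference between the separate, relaxed molecules of the two sides; the geometries come from B3LYP-D3(BJ)/def2-SVP and stay the same at both levels. This step's reaction energy is -50.7 kcal/mol at B3LYP-D3(BJ)/def2-SVP and -52.6 kcal/mol at ωB97M-V/def2-TZVP: a shift of -1.9 kcal/mol. For this class (503 counted steps), the median shift is -2.0 kcal/mol and eight of ten fall between -2.8 kcal/mol and -1.4 kcal/mol; this step, one of those counted, lies inside that span. Given a further step of the class, the class's rule gives that step's reaction energy at ωB97M-V/def2-TZVP as the one at B3LYP-D3(BJ)/def2-SVP less 2.0 kcal/mol, usually to within 0.8 kcal/mol, as far as that span reaches from the median; such a margin covers the move from one level to the other and says nothing of the error left at the second. For this step the rule yields -50.7 kcal/mol less 2.0 kcal/mol, that is -52.7 kcal/mol, where ωB97M-V/def2-TZVP gives -52.6 kcal/mol, 0.1 kcal/mol away, inside the margin.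

How often such an estimate holds was counted on some computed cases of the class; for further cases it may hold less often.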